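Question: through which bond changes, in what sequence and over what barrier does the step `O=[c:5]1[o:8][n:6][c:1]([CH2:3]C2CCCC2)[o:7]1>>O=[C:5]=[O:8].C1CCC([CH2:3][N:6]=[C:1]=[O:7])C1` run?

Answer: the reactant `O=[c:5]1[o:8][n:6][c:1]([CH2:3]C2CCCC2)[o:7]1` is a five-membered ring with a cyclopentylmethyl side chain. C1 carries the methylene carbon C3, which bears the cyclopentyl ring, and C1 is joined to N6 and O7. C5 carries a carbonyl oxygen and is joined to O7 and O8, and O8 is joined to N6. As drawn, C3-N6 forms, while C3-C1, N6-O8 and C5-O7 break. C5 and O8 leave with the carbonyl oxygen as `O=C=O`; C3, N6, C1 and O7 stay in `O=C=NCC1CCCC1`.

The step drawn here, read from left to right, is a loss of carbon dioxide from a dioxazolone to an isocyanate (the Lossen type).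

The forecaster reasoned that the ring opening would lead. It expected the ring bonds to stretch in one unzipping motion. A primary alkyl group should be a reluctant migrator, so C3 should stay on C1 until N6 had lost its hold on O8 and C5-O7 was going. C5-O7 should therefore change earlier than C3-N6. The forecaster expected C3-N6 to form beyond the transition state as a second stage of the path. The forecaster pictured the transition state as a ring opening with the migrating group still on C1. Such a transition state would be central. The forecaster guessed a single value for the barrier as well.

Start with the path. What follows is electronic energy at B3LYP-D3(BJ)/def2-SVP in the gas phase wherever nothing else is named, with each barrier counted from the minimum at the reactant end of the path. The charges are IAO charges and the bond orders are of Wiberg's kind, in the IAO basis. On the climb, the atoms to watch are C5, O7, N6 and O8: at 26% of the stretch of the path in which the bonds change the electronic energy at B3LYP-D3(BJ)/def2-SVP in the gas phase is 34.0 kcal/mol above the minimum at the reactant end of the path, with C3-N6 at 2.30 Å (bond order 0.06), C3-C1 at 1.53 Å (0.92), N6-O8 at 1.76 Å (0.60), C5-O7 at 1.98 Å (0.35).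

Where does the transition state lie? The transition state comes at 39% of the stretch of the path in which the bonds change. The blind forecast that the transition state would be central holds: judged by how far the bond changes have come at the transition state, 45% on average (under 40% early, over 60% late), the transition state is central; the per cent of the stretch says where it lies on the way, which is another measure.

How high does the path reach there? The calculation gives a barrier of 42.1 kcal/mol in electronic energy above the minimum at the reactant end of the path at ωB97M-V/def2-TZVP//B3LYP-D3(BJ)/def2-SVP in the gas phase. Beside it stands a barrier of 38.3 kcal/mol in electronic energy above the minimum at the reactant end of the path at B3LYP-D3(BJ)/def2-SVP in the gas phase. The blind forecast of 32.0 kcal/mol for the barrier in electronic energy above the minimum at the reactant end of the path at B3LYP-D3(BJ)/def2-SVP in the gas phase was 6.3 kcal/mol too low.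

Do the bonds change together or one after the other? The blind forecast that the path would run in two stages does not hold: along the path the bonds change in one stage. On the sequence, the forecast that C5-O7 would change before C3-N6 along the path holds: along the path C3-N6 lags behind C5-O7. C5-O7 is half changed at 18% of the stretch of the path in which the bonds change, and C3-N6 is half changed at 66% of that stretch.

Turn then to C3 and its two neighbours C1 and N6: at 75% of the stretch of the path in which the bonds change the electronic energy at B3LYP-D3(BJ)/def2-SVP in the gas phase is 11.1 kcal/mol above the minimum at the reactant end of the path, with C3-N6 at 1.82 Å (bond order 0.61), C3-C1 at 1.87 Å (0.27), N6-O8 at 2.50 Å (0.01), C5-O7 at 2.51 Å (0.02). At 75% of that stretch the path is not yet at its end: the energy there lies 55.0 kcal/mol above the minimum at the product end of the path. The step as a whole has a reaction energy of -43.9 kcal/mol in electronic energy between the minima at the two ends of the path at B3LYP-D3(BJ)/def2-SVP in the gas phase.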